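`O=[c:1]1[o:8][c:6](C2CCC2)[n:5][n:4]1C1CC1`

A: Start with the groups. N4 carries a cyclopropyl ring, C6 carries a cyclobutyl ring, and C1 carries an exocyclic oxygen as a carbonyl group. N5 stands between C6 and N4 and bears no substituent.

B: And the ring that holds them?

A: It has five atoms: C1, O8, C6, N5 and N4. O8 is bonded to C1 and C6, and N4 is bonded to C1 and N5. Drawn out, the step runs `O=[c:1]1[o:8][c:6](C2CCC2)[n:5][n:4]1C1CC1>>O=[C:1]=[O:8].C1CC([C:6]#[N+:5][N-:4]C2CC2)C1`.

B: Which bonds have to break?

A: Two: C6-O8 and N4-C1. C1 leaves with O8 and the carbonyl oxygen as carbon dioxide, in which C1-O8 is drawn as a double bond. The chain of C6, N5 and N4 remains and keeps both small rings. On the right, C6-N5 is drawn as a triple bond, with a formal positive charge on N5 and a formal negative charge on N4.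

B: What do we call that?

A: The step drawn here, read from left to right, is a loss of carbon dioxide from a 1,3,4-oxadiazol-2(3H)-one to a nitrile imine.

B: Two questions stay open for me. How high is the saddle point above the ring compound? And how far does that number differ from one level to another? Where do the structures come from?

A: The saddle point and the minima on both sides were optimised at B3LYP-D3(BJ)/def2-SVP in gas phase. Every other level here is a single point on those structures. What follows is electronic energy at B3LYP-D3(BJ)/def2-SVP in the gas phase, with each barrier counted from the reactant at its lowest located minimum, wherever nothing else is named. For the saddle point, the calculation gives a 55.1 kcal/mol barrier in electronic energy above the reactant at its lowest located minimum at B3LYP-D3(BJ)/def2-SVP in the gas phase. Between the two sides of the step lies a 48.8 kcal/mol reaction energy in electronic energy between the separate, relaxed molecules of the two sides at B3LYP-D3(BJ)/def2-SVP in the gas phase.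

B: Take the other levels in turn. What does B3LYP/6-31G(d) give on those structures?

A: For the saddle point it has a 55.3 kcal/mol barrier in electronic energy above the reactant at its lowest located minimum at B3LYP/6-31G(d)//B3LYP-D3(BJ)/def2-SVP in the gas phase. The two sides are separated by a 44.5 kcal/mol reaction energy in electronic energy between the separate, relaxed molecules of the two sides at B3LYP/6-31G(d)//B3LYP-D3(BJ)/def2-SVP in the gas phase. Going from B3LYP-D3(BJ)/def2-SVP to B3LYP/6-31G(d)//B3LYP-D3(BJ)/def2-SVP, in electronic energy in the gas phase, moves the barrier, counted from the reactant at its lowest located minimum, by 0.2 kcal/mol: the two values count as about the same.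

B: And at PBE0-D3(BJ)/def2-TZVP?

A: The saddle point stands at a 58.9 kcal/mol barrier in electronic energy above the reactant at its lowest located minimum at PBE0-D3(BJ)/def2-TZVP//B3LYP-D3(BJ)/def2-SVP in the gas phase. For the two sides, the calculation has a 51.0 kcal/mol reaction energy in electronic energy between the separate, relaxed molecules of the two sides at PBE0-D3(BJ)/def2-TZVP//B3LYP-D3(BJ)/def2-SVP in the gas phase. Going from B3LYP-D3(BJ)/def2-SVP to PBE0-D3(BJ)/def2-TZVP//B3LYP-D3(BJ)/def2-SVP, in electronic energy in the gas phase, raises the barrier, counted from the reactant at its lowest located minimum, by 3.8 kcal/mol.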